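Picture what the forecaster thought on seeing the structures: an open chain that should want to close. You have the reactant `C[C-:6]=[N+:7]=[CH:1]/[N:4]=[N:9]/N` in front of you, and the product `C[c:6]1[n:9](N)[n:4][cH:1][n:7]1` beside it. Read the chain off the drawing. C6 carries a methyl group and a formal negative charge, N7 carries the formal positive charge, then come C1, N4 and N9, and N9 bears an amino group. Which atoms must meet? The two ends, C6 and N9. The bond N9-C6 forms, and the product is a ring of five atoms.

Now the reasoning. The forecaster reasoned that a chain with separated formal charges should lie high in energy. It reasoned that the closed ring, where the charge separation is gone, should lie very much lower. The methyl group was thought to be too small to block the approach. The amino group was expected to matter only slightly for the climb. The forecaster judged that bending the C6, N7, C1 unit into a pentagon would be the main cost. The forecaster concluded that the barrier should be low, and it expected an early transition state with the new bond still long.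

Where do you look next? At the geometry of the saddle point, where the reacting atoms form a ring of five. The optimised structure has N9-C6 at 2.60 Å at the transition state, against N9-C6 at 1.36 Å at the product end of the path. On that distance, the blind forecast of 2.15 Å for N9-C6 at the transition state is 0.45 Å shorter than the calculated value.

How far has the bond come in electronic terms? A convention is needed here: the bond orders are of Wiberg's kind, in the IAO basis and the charges are IAO charges, at B3LYP-D3(BJ)/def2-SVP. The analysis gives an N9-C6 bond order of 0.19 at the transition state, and N9-C6 stands at 8% of its change in bond order. The neighbouring bonds of the chain show a C6-N7 bond order of 1.97, a C1-N4 bond order of 1.20 and an N9-N4 bond order of 1.61. And the two ends themselves? On the carbon end you find a charge of 0.00 e on C6 at the reactant end of the path and a charge of 0.05 e on C6 at the transition state. On the nitrogen end you find a charge of -0.07 e on N9 at the reactant end of the path and a charge of -0.08 e on N9 at the transition state. As for the place of the saddle point along the path, the blind forecast that the transition state would be early holds: the transition state is early.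

That leaves the energies, and you need to know how they are counted: barriers are counted from the minimum at the reactant end of the path; unless something else is named they are given in electronic energy, in the gas phase, at ωB97M-V/def2-TZVP//B3LYP-D3(BJ)/def2-SVP. For the whole step the calculation finds a -72.7 kcal/mol reaction energy in electronic energy between the minima at the two ends of the path at ωB97M-V/def2-TZVP//B3LYP-D3(BJ)/def2-SVP in the gas phase. How high is the climb? The computed path has a barrier of 0.8 kcal/mol in electronic energy above the minimum at the reactant end of the path at ωB97M-V/def2-TZVP//B3LYP-D3(BJ)/def2-SVP in the gas phase. The blind forecast of 12.0 kcal/mol for the barrier in electronic energy above the minimum at the reactant end of the path at ωB97M-V/def2-TZVP//B3LYP-D3(BJ)/def2-SVP in the gas phase lies 11.2 kcal/mol over the calculated value.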